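`CC(C)(C)/[CH:1]=[CH:8]\[CH2:6][N:5]=[N+:3]=[N-:9]>>CC(C)(C)[C@H:1]([CH:8]=[CH2:6])[N:9]=[N+:3]=[N-:5]`

`CCO/[CH:1]=[CH:8]\[CH2:6][N:5]=[N+:3]=[N-:9]>>CCO[C@@H:1]([CH:8]=[CH2:6])[N:9]=[N+:3]=[N-:5]`

The pair shown is made of two reactions of a single class: from left to right as drawn, a [3,3]-sigmatropic shift of an allylic azide (Winstein rearrangement) each time.

The tert-butyl member and the ethoxy member differ in one place: the group on C1 is a tert-butyl group in the one and an ethoxy group in the other. The left-hand side of each reaction is an open-chain allylic azide. Its azide chain of N5, N3 and N9 is bound through N5 to the methylene carbon C6, C6 is joined to C8, and C8 is double-bonded to C1. The right-hand side is an isomer with the azide on C1, bound through N9, the free end of the chain on the left. C6 is now the terminal methylene of a vinyl group, and N5 is the free end of the azide. The bond changes are the same in both members. The right-hand side has a new bond N9-C1, and N5-C6 is gone. C6-C8 rises to a double bond, and C8-C1 drops to a single bond. The tert-butyl group is joined to C1 through its central carbon, the ethoxy group through its oxygen. On both sides of each reaction, the changed group therefore sits directly on an atom whose bonds change.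

Which member has the lower, that is the more negative, reaction energy is said only for differences above 1.0 kcal/mol; a reaction energy is, for both members, the difference between the reactant and the product, each at its lowest located minimum, left-hand side subtracted from right-hand side; reactants and products keep the structures optimised at B3LYP-D3(BJ)/def2-SVP, at whichever level their energy is computed; gas phase and electronic energy are common to the four reaction energies.

At B3LYP/def2-SVP the reaction energy of the tert-butyl member is -2.6 kcal/mol and that of the ethoxy member 2.2 kcal/mol, so that the tert-butyl member lies 4.8 kcal/mol lower.

At B3LYP-D3(BJ)/def2-SVP, -3.2 kcal/mol is computed as the reaction energy of the tert-butyl member, 1.8 kcal/mol as that of the ethoxy member: a difference of 5.0 kcal/mol, and the tert-butyl member lies lower.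

Run the ethoxy member's reaction forwards and the tert-butyl member's backwards, on paper: the energy of that exchange is the ethoxy member's reaction energy less the tert-butyl member's.

Putting B3LYP-D3(BJ)/def2-SVP in place of B3LYP/def2-SVP shifts the tert-butyl member's reaction energy by -0.6 kcal/mol and the ethoxy member's by -0.4 kcal/mol; the difference was +4.8 kcal/mol and becomes +5.0 kcal/mol: a change of 0.2 kcal/mol.

In this class, where 106 pairs of 82 reactions are counted, 0.4 kcal/mol is the median size of a difference's change, 0.6 kcal/mol that of a reaction energy's shift; in eight pairs out of ten the change is 0.9 kcal/mol or less; ranking is possible at B3LYP/def2-SVP for 81 pairs: at B3LYP-D3(BJ)/def2-SVP the ranking comes out the same in 77, opposite in 1, too close to call in 3; that count includes this pair.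

For a pair of the class that was not counted, take the difference as it stands at B3LYP/def2-SVP and use that value at B3LYP-D3(BJ)/def2-SVP: eight pairs out of ten stay within 0.9 kcal/mol; in 77 of the 81 ranked pairs the lower member stays the same; one reaction energy alone shifts by 0.6 kcal/mol in the median, more than the 0.4 kcal/mol of a difference but short of double; whether either level is right in itself, these counts do not say.

This pair's own difference changes by 0.2 kcal/mol between the two settings, within the rule's 0.9 kcal/mol; the tert-butyl member stays the lower member, at B3LYP/def2-SVP and at B3LYP-D3(BJ)/def2-SVP.

How often such an estimate holds was counted on some computed cases of the class; for further cases it may hold less often.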